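`CC(C)[N:1]1[CH2:9][CH2:2][C:4]1=O`

An isopropyl group sits on N1 and an oxygen is double-bonded to C4 in the reaction as drawn: `CC(C)[N:1]1[CH2:9][CH2:2][C:4]1=O>>CC(C)[N:1]=[C:4]=O.[CH2:9]=[CH2:2]`. C2 and C9 are methylene carbons, each carrying two hydrogens.

As drawn, from left to right, this step is a [2+2] cycloreversion of a beta-lactam to an alkene and an isocyanate.

What is the reactant? The molecule `CC(C)[N:1]1[CH2:9][CH2:2][C:4]1=O` contains a single four-membered ring. Its ring bonds join N1 to C9, C9 to C2, C2 to C4, and C4 to N1.

What stands on the product side? There are two separate molecules. In the isocyanate `CC(C)[N:1]=[C:4]=O`, C4 is double-bonded to N1 and to its oxygen. The alkene `[CH2:9]=[CH2:2]` is ethene, with C9 and C2 as its two carbons.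

Which bonds change? C2-C4 breaks, and C9-N1 breaks. C2-C9 rises to a double bond, and N1-C4 rises to a double bond. The product side has no bond between atoms that were unbonded in the reactant.

Reaction energies are differences between the separate, relaxed molecules of the two sides; both levels are run on one set of geometries, from B3LYP-D3(BJ)/def2-SVP; all energies are electronic energies in the gas phase.

At B3LYP-D3(BJ)/def2-SVP this step's reaction energy is 18.4 kcal/mol; at B3LYP-D3(BJ)/def2-TZVP it is 11.8 kcal/mol; the shift is -6.6 kcal/mol.

Among the 46 steps counted for this class, shifts run from -7.4 kcal/mol to -6.4 kcal/mol in eight cases of ten, with a median of -6.6 kcal/mol; this step, one of those counted, lies inside that span.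

Given a further step of the class, take 6.6 kcal/mol off its reaction energy at B3LYP-D3(BJ)/def2-SVP to estimate the one at B3LYP-D3(BJ)/def2-TZVP, give or take 0.8 kcal/mol (how far the span above reaches from its median); the margin is on the shift between the two levels alone, not on how accurate either level is.

On this step 18.4 kcal/mol less 6.6 kcal/mol gives 11.8 kcal/mol, which is the value computed at B3LYP-D3(BJ)/def2-TZVP to the tenth.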